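In the five-membered ring of `N#C[C:2]1=[CH:1][CH:3]=[CH:5]C1`, C2 carries the cyano group and C5 carries a hydrogen, and a methylene unit joins these two carbons. C1 and C3, which lie between them on the other side of the ring, each carry a hydrogen. In `COC[C:9](C)=[S:7]`, C9 carries a methyl group and a methoxymethyl group and is double-bonded to the sulfur atom S7. The step as drawn is `N#C[C:2]1=[CH:1][CH:3]=[CH:5]C1.COC[C:9](C)=[S:7]>>COC[C@@:9]1(C)[C@H:5]2C[C@:2](C#N)([CH:1]=[CH:3]2)[S:7]1`. The step drawn here, read from left to right, is a hetero-Diels-Alder reaction of a diene with a thiocarbonyl compound. Two bonds form, C5-C9 and C2-S7. C9-S7, C1-C2 and C5-C3 each drop to a single bond, and C3-C1 rises to a double bond. At the transition state the reacting atoms form a ring of six atoms, and its shape is exo.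

How high is this saddle point, and how does its height depend on the kind of energy quoted? All energies below use the setting, unless another is named: electronic energy, ωB97M-V/def2-TZVP//B3LYP-D3(BJ)/def2-SVP, the gas phase, with a barrier measured from the separated molecules. For the bare electronic energy, the calculation finds a 10.2 kcal/mol barrier at ωB97M-V/def2-TZVP//B3LYP-D3(BJ)/def2-SVP in the gas phase, in electronic energy, above the separated molecules. Zero-point energy is the vibrational energy that a molecule retains even at absolute zero. With this term included, the step has a 12.1 kcal/mol barrier at ωB97M-V/def2-TZVP//B3LYP-D3(BJ)/def2-SVP in the gas phase, in electronic energy with zero-point energy, above the separated molecules. As a shift on its own, at B3LYP-D3(BJ)/def2-SVP in the gas phase, electronic energy with zero-point energy in place of electronic energy raises the barrier, counted from the separated molecules, by 1.9 kcal/mol. The next kind of energy is enthalpy, where the saddle point lies at an 11.4 kcal/mol barrier at ωB97M-V/def2-TZVP//B3LYP-D3(BJ)/def2-SVP in the gas phase, in enthalpy, above the separated molecules. Seen as a shift, at B3LYP-D3(BJ)/def2-SVP in the gas phase, enthalpy in place of electronic energy raises the barrier, counted from the separated molecules, by 1.2 kcal/mol. Free energy is the next term, and the harmonic treatment yields a 26.4 kcal/mol barrier at ωB97M-V/def2-TZVP//B3LYP-D3(BJ)/def2-SVP in the gas phase, in free energy (harmonic, 1 atm), above the separated molecules. The corresponding shift is stated as follows: at B3LYP-D3(BJ)/def2-SVP in the gas phase, free energy (harmonic, 1 atm) in place of electronic energy raises the barrier, counted from the separated molecules, by 16.2 kcal/mol. Treating the low modes separately leads to a 26.5 kcal/mol barrier at ωB97M-V/def2-TZVP//B3LYP-D3(BJ)/def2-SVP in the gas phase, in free energy (low modes after Grimme, 1 atm), above the separated molecules. What remains is the standard state. The harmonic treatment then has a 24.5 kcal/mol barrier at ωB97M-V/def2-TZVP//B3LYP-D3(BJ)/def2-SVP in the gas phase, in free energy (harmonic, 1 M), above the separated molecules. With the low modes treated separately, the calculation arrives at a 24.6 kcal/mol barrier at ωB97M-V/def2-TZVP//B3LYP-D3(BJ)/def2-SVP in the gas phase, in free energy (low modes after Grimme, 1 M), above the separated molecules.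

The path ends at the bicyclic product `COC[C@]1(C)S[C@@]2(C#N)C=C[C@@H]1C2`. The step has a -21.1 kcal/mol reaction energy at ωB97M-V/def2-TZVP//B3LYP-D3(BJ)/def2-SVP in the gas phase, in electronic energy, between the minima at the two ends of the path. The calculation also gives a -14.4 kcal/mol reaction energy at B3LYP-D3(BJ)/def2-SVP in the gas phase, in electronic energy, between the minima at the two ends of the path.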